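`CC(=O)[C:4]#[N+:7][O-:1].C1CC1[C:6]#[CH:5]`

Which bonds change when this nitrile oxide meets this alkyne, and how high is the barrier of the step?

An acetyl group sits on C4, the carbon end of the nitrile oxide `CC(=O)[C:4]#[N+:7][O-:1]`, and its carbonyl carbon is bonded directly to that reacting carbon. The reacting chain of this molecule runs C4, N7, O1: C4-N7 is a triple bond as drawn, N7 carries a formal positive charge and O1 a formal negative charge. In the alkyne `[CH:5]#[C:6]C1CC1`, C6 bears a cyclopropyl ring of three carbons, C5 bears one hydrogen, and C6-C5 is a triple bond. The reaction as drawn is `CC(=O)[C:4]#[N+:7][O-:1].C1CC1[C:6]#[CH:5]>>CC(=O)[c:4]1[n:7][o:1][cH:5][c:6]1C1CC1`. The step drawn here, read from left to right, is a 1,3-dipolar cycloaddition of a nitrile oxide to an alkyne.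

Two bonds form. C4-C6 forms between the carbon that bears the acetyl group and the carbon that bears the cyclopropyl ring. O1-C5 forms between the oxygen of the nitrile oxide and the alkyne carbon that bears the hydrogen. At the saddle point the reacting atoms C4, N7, O1, C5 and C6 form a ring of five atoms. C4-N7 drops to a double bond, and C6-C5 drops to a double bond. Every atom of both reactants reappears in the product `CC(=O)[c:4]1[n:7][o:1][cH:5][c:6]1C1CC1`, whose new feature is an uncharged five-membered ring of O1, N7, C4, C6 and C5, with N7 and O1 still bonded to each other. In that ring C4 bears the acetyl group, C6 the cyclopropyl ring and C5 its hydrogen.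

Barriers from the separated molecules, in electronic energy, in the gas phase, on geometries optimised at B3LYP-D3(BJ)/def2-SVP. Between M06-2X/def2-TZVP and ωB97M-V/def2-TZVP this step's barrier moves by -3.0 kcal/mol: from 16.8 kcal/mol to 13.8 kcal/mol. Among the 107 steps of its class computed alike the median move is -2.9 kcal/mol; between -3.8 kcal/mol and -1.5 kcal/mol lie eight of ten: this step lies inside that span. In eight of ten or more of these steps the class's median, added to the barrier at M06-2X/def2-TZVP, gave the barrier at ωB97M-V/def2-TZVP to within 1.4 kcal/mol: on a next step of the class computed alike allow for that much. Tried on this step: 13.9 kcal/mol expected, 13.8 kcal/mol found at ωB97M-V/def2-TZVP: off by 0.1 kcal/mol, inside the allowance.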